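`CCOC(=O)[C:3]1=[CH:8][C:2](=O)[C@H:5]1F`

The bonds in play are C2-C5, C2-C8, C3-C5 and C8-C3, and they belong to this step: `CCOC(=O)[C:3]1=[CH:8][C:2](=O)[C@H:5]1F>>CCOC(=O)/[C:3]([CH:8]=[C:2]=O)=[CH:5]\F`. C2-C5 breaks. C2-C8 rises to a double bond. C3-C5 rises to a double bond. C8-C3 drops to a single bond. Look at the left side of the board: the ring as drawn has four atoms. C2 carries the carbonyl oxygen, C3 carries the ester group, and C5 carries the fluorine. On the right side the ring is open. C3 still carries the ester group, C5 still carries the fluorine, and the chain from C3 through C8 runs out to C2 and its oxygen.

As drawn, from left to right, this step is an electrocyclic ring opening of a cyclobutenone to a vinylketene.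

One molecule goes in and one comes out, so there are no partners to keep apart. We still have to take care with the word barrier. How high is the saddle point between these two structures? From which point do we count it? Does the height stay put when we change the level of theory on the same geometries? And what happens to it once a continuum surrounds the molecule?

Let us fix our convention on the board. Barriers are counted from the reactant at its lowest located minimum; unless something else is named they are given in electronic energy, in the gas phase, at ωB97M-V/def2-TZVP//B3LYP-D3(BJ)/def2-SVP. With that count, the calculation gives a barrier of 26.0 kcal/mol in electronic energy above the reactant at its lowest located minimum at ωB97M-V/def2-TZVP//B3LYP-D3(BJ)/def2-SVP in the gas phase.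

Now the starting point. The path has a minimum at its reactant end, and that minimum is a starting point of its own. Its climb comes out as a barrier of 26.0 kcal/mol in electronic energy above the minimum at the reactant end of the path at ωB97M-V/def2-TZVP//B3LYP-D3(BJ)/def2-SVP in the gas phase.

Next comes the level of theory, with the geometries held where they are. On the geometries optimised at B3LYP-D3(BJ)/def2-SVP, the saddle point's and those of the minima on both sides, the barrier in electronic energy above the reactant at its lowest located minimum in the gas phase comes to 21.9 kcal/mol at B3LYP-D3(BJ)/def2-SVP, 25.5 kcal/mol at M06-2X/6-311+G(d,p), 26.9 kcal/mol at ωB97X-D/6-311+G(d,p), 26.2 kcal/mol at ωB97X-D/def2-TZVP and 26.0 kcal/mol at ωB97M-V/def2-TZVP. We write each shift against the level that made the geometries, one line at a time. Going from B3LYP-D3(BJ)/def2-SVP to M06-2X/6-311+G(d,p)//B3LYP-D3(BJ)/def2-SVP, in electronic energy in the gas phase, raises the barrier, counted from the reactant at its lowest located minimum, by 3.7 kcal/mol. On the second line, going from B3LYP-D3(BJ)/def2-SVP to ωB97X-D/6-311+G(d,p)//B3LYP-D3(BJ)/def2-SVP, in electronic energy in the gas phase, raises the barrier, counted from the reactant at its lowest located minimum, by 5.1 kcal/mol. On the third line, going from B3LYP-D3(BJ)/def2-SVP to ωB97X-D/def2-TZVP//B3LYP-D3(BJ)/def2-SVP, in electronic energy in the gas phase, raises the barrier, counted from the reactant at its lowest located minimum, by 4.3 kcal/mol.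

Last come the continuum models, two for each of two solvents. For one solvent, going from the gas phase to a conductor-like polarizable continuum model of acetonitrile at B3LYP-D3(BJ)/def2-SVP, in electronic energy, raises the barrier, counted from the reactant at its lowest located minimum, by 1.3 kcal/mol, and going from the gas phase to the SMD (solvation model based on density) continuum model of acetonitrile at B3LYP-D3(BJ)/def2-SVP, in electronic energy, raises the barrier, counted from the reactant at its lowest located minimum, by 2.2 kcal/mol. For the other solvent, going from the gas phase to a conductor-like polarizable continuum model of toluene at B3LYP-D3(BJ)/def2-SVP, in electronic energy, moves the barrier, counted from the reactant at its lowest located minimum, by 0.7 kcal/mol, which counts as about the same, and going from the gas phase to the SMD (solvation model based on density) continuum model of toluene at B3LYP-D3(BJ)/def2-SVP, in electronic energy, raises the barrier, counted from the reactant at its lowest located minimum, by 1.6 kcal/mol.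

That leaves the question of where the step leads. The step has a reaction energy in electronic energy between the minima at the two ends of the path at ωB97M-V/def2-TZVP//B3LYP-D3(BJ)/def2-SVP in the gas phase that comes to -1.5 kcal/mol. It also has a reaction energy in electronic energy between the minima at the two ends of the path at B3LYP-D3(BJ)/def2-SVP in the gas phase that comes to -6.1 kcal/mol.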